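Start with what sits on the reacting atoms, and keep the drawing in front of you: `[CH:1]#[N+:3][NH-:4].C/[CH:9]=[CH:7]/C1OCCO1>>C[C@H:9]1[CH:1]=[N:3][NH:4][C@@H:7]1C1OCCO1`. What do you see on the left? The small partner is a chain of C1, N3 and N4. C1 carries one hydrogen and is drawn with a triple bond to N3. N3 bears a formal positive charge and no hydrogen. N4, at the other end of the chain, carries one hydrogen and a formal negative charge. Now the alkene. C9 carries a methyl group, and C7, the other carbon of the double bond, carries a ring with two oxygen atoms in it. That ring is joined to C7 through the carbon that stands between the two oxygens.

The step drawn here, read from left to right, is a 1,3-dipolar cycloaddition of a nitrile imine to an alkene.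

Now read the labels across the arrow. On the right, C1 is bonded to C9 and N4 is bonded to C7, so you have two new bonds, C1-C9 and N4-C7, and a ring closes through C1, N3, N4, C7 and C9. C9-C7 drops to a single bond. C1-N3 is drawn triple on the left and double on the right. The methyl group stays on C9, the oxygen ring stays on C7, and N4 keeps its hydrogen.

You will want two conventions in your head as you walk along the path. Bond orders are Wiberg bond orders in the IAO basis. The setting, unless another is named: electronic energy, B3LYP-D3(BJ)/def2-SVP, the gas phase, with a barrier measured from the complex of the two partners.

Now go to the reactant side of the path, and put your finger on C1 and C9, then on N4 and C7. 24% of the way along the stretch of the path in which the bonds change, the electronic energy at B3LYP-D3(BJ)/def2-SVP in the gas phase lies 12.5 kcal/mol above the complex of the two partners; C1-C9 measures 2.45 Å (bond order 0.17), N4-C7 measures 2.46 Å (0.15).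

Where does the transition state lie? The transition state is reached at 35% of the stretch of the path in which the bonds change.

And how high is the barrier? The climb comes out as a barrier of 13.7 kcal/mol at B3LYP-D3(BJ)/def2-SVP in the gas phase, in electronic energy, above the complex of the two partners. Right beside it stands a barrier of 14.6 kcal/mol at ωB97M-V/def2-TZVP//B3LYP-D3(BJ)/def2-SVP in the gas phase, in electronic energy, above the complex of the two partners.

How far have the bond changes come at that point? Judged by how far the bond changes have come at the transition state, 26% on average (under 40% early, over 60% late), the transition state is early; the per cent of the stretch says where it lies on the way, which is another measure. The path runs in one stage.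

Now look again at C1-C9 and N4-C7. 50% of the way along the stretch of the path in which the bonds change, the electronic energy at B3LYP-D3(BJ)/def2-SVP in the gas phase lies 10.4 kcal/mol above the complex of the two partners; C1-C9 measures 2.13 Å (bond order 0.49), N4-C7 measures 2.22 Å (0.42). At 50% of that stretch the path is not yet at its end: the energy there lies 65.4 kcal/mol above the minimum at the product end of the path. The step carries a -55.0 kcal/mol reaction energy at B3LYP-D3(BJ)/def2-SVP in the gas phase, in electronic energy, between the minima at the two ends of the path.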